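Let us start where the forecaster started. It could see the two structures, the bonds that change, the level, the medium and what was being asked; it could see no number from the calculation. We put the same drawing on the board: `C/[CH:8]=[CH:4]/[CH:3]=[O:6].CS[C:2](C)=[CH2:1]>>CS[C@@:2]1(C)[O:6][CH:3]=[CH:4][C@H:8](C)[CH2:1]1`. As drawn, from left to right, this step is a hetero-Diels-Alder reaction of a heterodiene with an alkene. Partner A is `C/[CH:8]=[CH:4]/[CH:3]=[O:6]`, which bears C3, C4, O6 and C8, and partner B is `[CH2:1]=[C:2](C)SC`, which bears C1 and C2.

Reading the drawing, C3 carries O6 as a carbonyl group, C4 links C3 to C8, and C8 carries a methyl group. In the other molecule, C2 carries a methylthio group and a methyl group, and C1 is a methylene end. The bonds C8-C1 and O6-C2 form, and a ring of six atoms closes in the product, with O6 as one of its members. C4-C3 rises to a double bond, while C8-C4, C3-O6 and C1-C2 each drop to a single bond.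

From these structures one would expect partner A to be the electron-poor piece, and the forecaster reasoned that the methylthio group should make partner B electron-rich. It reasoned that C1 should be the nucleophilic end and that C8 should be the electrophilic site. The forecaster argued that sulfur and the methyl group on C2 should stabilise positive charge at that carbon. It concluded that the transition state should be strongly asynchronous, and that C8-C1 should run well ahead of O6-C2. The forecaster expected C8-C1 to sit a little beyond a synchronous value because the step would be polar. It expected O6-C2 to stay a good deal longer, and weak. The forecaster thought that the extra methyl group on C2 would add donor ability, and it reasoned that an uncatalysed step of this pair should still need activation above the complex. The forecaster concluded that the transition state should be early because one bond would only be starting to form and charge separation would be partial.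

Now we turn to the calculation, beginning with the lengths. We mark on the board C8-C1 measuring 1.54 Å at the product end of the path and O6-C2 measuring 1.43 Å. The transition state itself has C8-C1 measuring 1.90 Å at the transition state. The forecast of 2.05 Å for C8-C1 came out 0.15 Å too long, which counts as a hit. The same structure has O6-C2 measuring 2.74 Å. The forecast of 2.75 Å for O6-C2 came out 0.01 Å too long, which counts as a hit.

How far have the bonds come? The charges are IAO charges and the bond orders are of Wiberg's kind, in the IAO basis, at B3LYP-D3(BJ)/def2-SVP. The two new bonds carry a C8-C1 bond order of 0.55 at the transition state and an O6-C2 bond order of 0.10. Across partner A the calculation finds a C4-C3 bond order of 1.32, a C8-C4 bond order of 1.31 and a C3-O6 bond order of 1.58. Partner B shows a C1-C2 bond order of 1.37. C8-C1 stands at 56% of its change in bond order, and O6-C2 stands at 11% of its change in bond order. On average the two forming bonds stand at 33% of their change in bond order, and the calculation gives a synchronicity of 0.33 at the transition state. The blind forecast that the transition state would be early holds: the saddle point is early. Along the path the bonds change in one stage, and along the path C8-C1 changes before O6-C2.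

What happens to the charge at that point? Partner B has given up 0.30 e of charge at the transition state, and partner A has taken up 0.30 e of charge at the transition state. At the oxygen we set O6 with a charge of -0.42 e at the reactant end of the path beside O6 with a charge of -0.52 e at the transition state.

Now the energies. Unless something else is named, an energy here is an electronic energy at ωB97M-V/def2-TZVP on geometries from B3LYP-D3(BJ)/def2-SVP in the gas phase and a barrier is counted from the complex of the two partners. The transition state computed for this step is the endo one. Endo and exo go by the alkene's methyl group here, and not by its thioether group. We write up the frontier orbitals, with the HOMO of partner B at -5.8 eV at B3LYP-D3(BJ)/def2-SVP and the LUMO of partner A at -1.8 eV at B3LYP-D3(BJ)/def2-SVP. Then come the HOMO of partner A at -6.9 eV at B3LYP-D3(BJ)/def2-SVP and the LUMO of partner B at 0.1 eV at B3LYP-D3(BJ)/def2-SVP. The gap from the HOMO of partner A to the LUMO of partner B at B3LYP-D3(BJ)/def2-SVP, 7.0 eV, is larger than the gap from the HOMO of partner B to the LUMO of partner A at B3LYP-D3(BJ)/def2-SVP, 4.0 eV. The balance between the two ends is a reaction energy of -26.6 kcal/mol between the minima at the two ends of the path, in electronic energy at ωB97M-V/def2-TZVP//B3LYP-D3(BJ)/def2-SVP in the gas phase. That leaves the climb to the saddle point. Here the barrier in electronic energy above the complex of the two partners in the gas phase, always with the saddle point and the minima on both sides as optimised at B3LYP-D3(BJ)/def2-SVP, comes to 19.8 kcal/mol at B3LYP-D3(BJ)/def2-SVP, 17.1 kcal/mol at PBE0-D3(BJ)/def2-SVP, 23.1 kcal/mol at ωB97X-D/def2-SVP, 23.8 kcal/mol at ωB97X-D/def2-TZVP and 23.7 kcal/mol at ωB97M-V/def2-TZVP. The blind forecast of 21.0 kcal/mol for the barrier in electronic energy above the complex of the two partners at ωB97M-V/def2-TZVP//B3LYP-D3(BJ)/def2-SVP in the gas phase came out 2.7 kcal/mol too low.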